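How high is the barrier for this step, `C(C(OCc1ccccc1)=O)c1c(n(C(c2ccc(cc2)Cl)=O)c2ccc([c:5]([Cl:6])c12)OC)C.n1[n-:4]ccc1>>c1(c(c2[c:5](-[n:4]3cccn3)c(OC)ccc2n1C(=O)c1ccc(cc1)Cl)CC(=O)OCc1ccccc1)C.[Cl-:6]`, and what do the two changing bonds look like at the transition state?

Seeing only these structures, the forecaster thought that C5 would be poorly activated, with no strongly withdrawing group ortho or para to it. It reasoned that the neighbouring methoxy group and the fused pyrrole ring would give negative charge on the ring little stabilisation. It expected the approach to C5 to be hampered by the methoxy group on one side and the fused ring on the other. It judged the pyrazolide to be a delocalised, moderately weak anion. It assumed that ion-dipole contacts would bind the two partners well and deepen the reference minimum. The forecaster concluded that each of these points would add to the barrier. For the geometry, the forecaster reasoned that poor activation would favour a fairly advanced transition state. It expected chloride to depart while C5-N4 was somewhat long of its final bond. The forecaster pictured C5-Cl6 as clearly stretched at the saddle point.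

Now let us turn to the calculation, one item at a time. The step is an attack by an anionic nucleophile on a halogen-bearing aromatic carbon. Two bonds matter here: C5-N4 forms and C5-Cl6 breaks.

A word on the numbers comes next. The origin of the energies and coordinates is a neural network potential named OrbMol v2. For all that comes below, gas-phase electronic energy is meant, counted from the complex of the two partners. Bond orders (Wiberg) and charges are those of GFN2-xTB.

Take the height first, as you asked. This step has a barrier of 28.8 kcal/mol. The blind forecast of 27.0 kcal/mol for the barrier turned out 1.8 kcal/mol too low. For the energy of the whole step, the calculation shows a reaction energy of -19.6 kcal/mol, between the minima at either end, with the products together as one complex. The start is one located arrangement of the partners, in one conformer, which need not be the lowest.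

Now for the two bonds you asked about, beginning on the nitrogen side. The optimised structures show a C5-N4 distance of 1.42 Å at the path's end and a C5-N4 distance of 1.86 Å at the saddle point. The guess of 1.87 Å for C5-N4 turned out 0.01 Å too long. The saddle point carries a bond order of 0.49 for C5-N4.

On the chlorine side, the saddle point carries a bond order of 0.88 for C5-Cl6. The distances on this side are a C5-Cl6 distance of 1.74 Å at the path's start and a C5-Cl6 distance of 1.82 Å at the transition state. The forecast of 2.12 Å for C5-Cl6 came out 0.30 Å too long. The potential was trained to match ωB97M-V in def2-TZVPD. To agree with DFT on like steps, the energy of the saddle point was lowered by three tenths of a kcal/mol.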